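Let us begin with what the forecaster could see, and what it could not. It had the structures, the bonds that change, the level and the medium in front of it, and not one number from the calculation. You get the same view now: `C1(N[C@H](C(=O)N[C:9]1=[CH2:8])Cc1c([nH]c2c(CC=C(C)C)cc(CC=C(C)C)cc12)C(C)(C=C)C)=O.C[N:3]([CH2:2])C>>C=CC(C)(c1[nH]c2c(c1C[C@@H]1NC([C:9](NC1=O)[CH2:8][CH2:2][N:3](C)C)=O)cc(CC=C(C)C)cc2CC=C(C)C)C`.

What happens here is an addition of a carbon radical to the methylene carbon of an alkene that bears a carbonyl group.

Read the drawing with me. The substrate has a six-membered ring with two amide groups. C9 is a member of that ring, and it carries a carbonyl carbon and a nitrogen. C8 is the methylene carbon, double-bonded to C9. C2 is the radical carbon, bonded to N3. Across the arrow, C8-C2 forms and C9-C8 turns into a single bond. In the product, C9 bears the unpaired electron.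

What would you make of that, with no computer at hand? The forecaster reasoned that the nitrogen lone pair beside C2 would make the radical strongly nucleophilic. It expected the ring carbonyl group on C9 to lower the acceptor orbital of the alkene. Charge transfer from the radical into the alkene should then give polar assistance. With that assistance, the transition state should be early, with a long forming bond. The forecaster judged that addition between separated partners would be easy. It reasoned that dispersion and weak contacts would bind the radical to the large substrate. Part of that binding should be lost at the geometry of attack. The forecaster concluded that this loss would add to the barrier.

Now for the calculation. Both geometries and energies come from a neural network potential, OrbMol v2. As you read on, the scale is gas-phase electronic energy, from the complex of the two partners.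

How high is the climb, then? The calculation arrives at a barrier that comes to 6.2 kcal/mol. The blind guess of 6.0 kcal/mol for the barrier lies 0.2 kcal/mol under the calculated value. A single conformer and arrangement of the partners was followed, and a lower one is not ruled out.

For the step as a whole, note a reaction energy of -23.4 kcal/mol from start to end of the path.

Now the geometry. Take the alkene bond: you find C9-C8 at 1.33 Å at the path's start, C9-C8 measuring 1.35 Å in the transition structure and C9-C8 measuring 1.48 Å at the path's product end. The neighbouring bond in the radical shows N3-C2 measuring 1.37 Å at the start of the path, N3-C2 measuring 1.36 Å at the saddle point and N3-C2 measuring 1.44 Å at the product end. The new bond comes out with C8-C2 at 1.55 Å at the path's end.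

And how far apart are the two reacting carbons at the transition state? The optimised structure has C8-C2 at 2.44 Å in the transition state. The guess of 2.35 Å for C8-C2 is 0.09 Å shorter than the calculated value. The potential was built to copy ωB97M-V/def2-TZVPD.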